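The groups on the reacting atoms can be read off the drawing: `CCC[C@:6]1([Se@@:3](C)=[O:4])CCC[CH2:2]1>>CCC[C:6]1=[CH:2]CCC1.C[Se:3][OH:4]`. As drawn, from left to right, this step is a selenoxide syn elimination. C6 is a ring carbon that bears no hydrogen. It carries a propyl chain and Se3, and its other two bonds belong to a five-membered carbon ring. Se3 bears a methyl group and O4, and it is drawn with a double bond to O4 and no formal charge. C2 is a ring neighbour of C6 and carries H2 and one further hydrogen. H2 passes from C2 to O4: H2-C2 breaks and H2-O4 forms. C6-Se3 breaks, and C2-C6 rises to a double bond. One product is a cyclopentene with the propyl chain on C6 and a single hydrogen on C2. In the other product, Se3 has single bonds to its methyl group and to O4, and O4 carries the former H2. C6 and Se3 both carry stereo marks in the reactant, and neither product carries any. Each barrier stands above the reactant at its lowest located minimum; all barriers rest on electronic energies from B3LYP-D3(BJ)/def2-SVP; no structure was relaxed in a solvent model: each such model acts on the gas-phase geometries as they are. This step has a barrier of 15.0 kcal/mol in the gas phase and one of 17.0 kcal/mol in a conductor-like polarizable continuum model of acetonitrile: a change of +2.0 kcal/mol. Taking the 134 counted steps of the class together, the shifts centre on a median of +2.1 kcal/mol, with eight of ten inside +0.8 kcal/mol to +3.0 kcal/mol; this step belongs to those counted and lies within that span. If a further step of this class is in question, add 2.1 kcal/mol to its barrier in the gas phase to estimate the one in the conductor-like model of acetonitrile; the margin that goes with the estimate is 1.3 kcal/mol, the span's greatest distance from the median; no error of a continuum model is in that margin, only the spread of the shift; the margin of this class is larger than half of its median shift (1.3 kcal/mol against 2.1 kcal/mol): in eight of ten counted steps the barrier shifts the same way, by +0.8 kcal/mol at one end and +3.0 kcal/mol at the other. With this step's own numbers the rule reads 15.0 kcal/mol plus 2.1 kcal/mol, or 17.1 kcal/mol; computed in the conductor-like model of acetonitrile, the barrier is 17.0 kcal/mol, and that leaves 0.1 kcal/mol, inside the margin; the barrier in the gas phase, left as it is, lies 2.0 kcal/mol from the value computed in the conductor-like model of acetonitrile. On the same geometries the more reliable ωB97M-V/def2-TZVP gives this step a gas-phase barrier of 23.3 kcal/mol.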